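`C[N+:9](=[CH2:8])[N-:5]C(=O)C(F)(F)F.CCOC[C:1]#[CH:6]`

Student: What happens on the way from these two molecules to the ring, and in what order?

Tutor: Begin with C8-C6 and N5-C1, the two bonds that have to be made, in the reaction as drawn: `C[N+:9](=[CH2:8])[N-:5]C(=O)C(F)(F)F.CCOC[C:1]#[CH:6]>>CCOC[C:1]1=[CH:6][CH2:8][N:9](C)[N:5]1C(=O)C(F)(F)F`. As drawn, from left to right, this step is a 1,3-dipolar cycloaddition of an azomethine imine to an alkyne. On the left, C8 is a methylene end doubly bonded to N9, and N9 carries a methyl group and the positive charge. N5 stands next to N9, with the negative charge and the trifluoroacetyl group. In the alkyne, C6 is the bare end of the triple bond and C1 bears the ethoxymethyl group. C8-N9 is drawn double on the left and drops to a single bond on the right. C6-C1 is drawn triple on the left and double on the right. The chain of N5, N9 and C8 stays whole, and C6 and C1 bridge its ends, so a ring closes. The ring in the drawn product has five members.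

Two questions stay open: where the transition state lies on the path, and whether the two new bonds change together or one after the other. Two conventions come first. The setting, unless another is named: electronic energy, B3LYP-D3(BJ)/def2-SVP, the gas phase, with a barrier measured from the complex of the two partners. The bond orders are of Wiberg's kind, in the IAO basis and the charges are IAO charges.

Where does the transition state lie? 24% of the stretch of the path in which the bonds change lies before the transition state. Look at C8-C6 and at N5-C1: once 24% of the stretch of the path in which the bonds change lies behind, the electronic energy at B3LYP-D3(BJ)/def2-SVP in the gas phase has come to 12.6 kcal/mol above the complex of the two partners; C8-C6 measures 2.07 Å (bond order 0.39), N5-C1 measures 2.55 Å (0.16). How high does the climb go? Computed, the climb comes out as a barrier of 12.6 kcal/mol at B3LYP-D3(BJ)/def2-SVP in the gas phase, in electronic energy, above the complex of the two partners. Right beside it stands a barrier of 15.5 kcal/mol at ωB97M-V/def2-TZVP//B3LYP-D3(BJ)/def2-SVP in the gas phase, in electronic energy, above the complex of the two partners.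

How far have the two new bonds come at the transition state? At the transition state the two forming bonds stand, on average, at 27% of their change in bond order; under 40% counts as early and over 60% as late, so it is early; the per cent of the stretch measures something else, the place on the way. Which of them has come further there? At the transition state, N5-C1 is less advanced than C8-C6.

Do C8-C6 and N5-C1 change together or one after the other? Along the path C8-C6 changes before N5-C1. Taking each bond alone, C8-C6 is half changed at 29% of the stretch of the path in which the bonds change, and N5-C1 is half changed at 54% of that stretch. The path runs in one stage.

Now look at N5-C1 again, with C8-C6 beside it: once 75% of the stretch of the path in which the bonds change lies behind, the electronic energy at B3LYP-D3(BJ)/def2-SVP in the gas phase has come to 26.0 kcal/mol below the complex of the two partners; C8-C6 measures 1.53 Å (bond order 0.99), N5-C1 measures 1.64 Å (0.84). The path goes on beyond the point at 75% of that stretch: the energy there is still 22.6 kcal/mol above the minimum at the product end of the path. The calculation gives a reaction energy of -48.6 kcal/mol at B3LYP-D3(BJ)/def2-SVP in the gas phase, in electronic energy, between the minima at the two ends of the path.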